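Notes to self on the ring opening of `Cc1ncc(O)[nH]1`, labelled `C[c:2]1[n:1][cH:4][c:6](O)[nH:8]1`. What sits where: the ring has five atoms, C2, N1, C4, C6 and N8. C2 carries the methyl group and is bonded to both ring nitrogens. N8 is the nitrogen that carries a hydrogen. C6 carries the hydroxy group and stands between C4 and N8. C4 carries only a hydrogen.

The product is the open chain `[H]/[N:8]=[C:6](\O)[CH:4]=[N+:1]=[C-:2]C`. As drawn, C2-N8 breaks, and no new bond is made anywhere. In the drawing of the product N1 has a formal positive charge and stands between C4 and C2, and C2 has a formal negative charge and keeps its methyl group. N8 ends as an imine nitrogen on C6, still with its hydrogen, and the hydroxy group stays on C6. The reacting atoms are the five ring atoms themselves.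

What would one expect from the structures alone? The forecaster reasoned that nothing is made to pay for the broken bond, and that the molecule would have to give up its stable ring for a charge-separated chain. It thought that the hydroxy group and the imine end would lend scant help, and that the methyl group would do nothing to settle the negative carbon. The product should therefore be very costly relative to the reactant, and the forecaster concluded that the transition state would be late. It expected the payback from the delocalised chain to arrive only at the very end of the stretching. With no leaving group, no proton shift and no outside partner, the forecaster expected one continuous stretch of the bond with a single transition state, and it guessed a barrier above those of ordinary pericyclic openings.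

Conventions, so I can read this again later: unless something else is named, an energy here is an electronic energy at B3LYP-D3(BJ)/def2-SVP in the gas phase, and a barrier is counted from the minimum at the reactant end of the path. Also, bond orders are Wiberg bond orders in the IAO basis.

Now along the path, watching the bond between the methyl-bearing carbon and the nitrogen with the hydrogen. At the reactant end, 2% into the stretch of the path in which the bonds change, the electronic energy at B3LYP-D3(BJ)/def2-SVP in the gas phase stands at 9.9 kcal/mol above the minimum at the reactant end of the path; C2-N8 is 1.47 Å long (bond order 1.11). Next thing to check is where the top of the path is: the transition state lies at 79% of the stretch of the path in which the bonds change. Then look at the same bond at the product end of the stretch, and at the energy there: 99% into the stretch of the path in which the bonds change, the electronic energy at B3LYP-D3(BJ)/def2-SVP in the gas phase stands at 52.4 kcal/mol above the minimum at the reactant end of the path; C2-N8 is 2.67 Å long (bond order 0.12).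

For the height of the top the calculation gives a barrier of 53.1 kcal/mol in electronic energy above the minimum at the reactant end of the path at B3LYP-D3(BJ)/def2-SVP in the gas phase. On the same geometries the calculation gives a barrier of 57.1 kcal/mol in electronic energy above the minimum at the reactant end of the path at ωB97M-V/def2-TZVP//B3LYP-D3(BJ)/def2-SVP in the gas phase.

Scoring the expectations. On the height: the blind forecast of 62.0 kcal/mol for the barrier in electronic energy above the minimum at the reactant end of the path at B3LYP-D3(BJ)/def2-SVP in the gas phase came out 8.9 kcal/mol too high. On the place of the top: the blind forecast that the transition state would be late holds: judged by how far the bond changes have come, the transition state is late. On the course of the path: the forecast that the path would run in one stage holds: the path runs in one stage.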